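The reaction as drawn is `CC(=O)c1ccc([C:8](=[O:1])/[CH:9]=[C:6](/C)[O:7][CH:4]=O)cc1>>CC(=O)c1ccc(/[C:8]([O:1][CH:4]=O)=[CH:9]/[C:6](C)=[O:7])cc1`.

In the reactant the formyl carbon C4 sits on O7, and O7 sits on C6, which also carries a methyl group. C9 bears one hydrogen and links C6 to C8. C8 carries the carbonyl oxygen O1 and a benzene ring, and that ring has an acetyl group at the position opposite C8. At C4, O1-C4 forms and O7-C4 breaks. In the drawing, C8-C9 rises to a double bond, C6-O7 rises to a double bond, O1-C8 drops to a single bond and C9-C6 drops to a single bond.

As drawn, from left to right, this step is a 1,5-shift of an acyl group between the two oxygens of an enol ester of a 1,3-dicarbonyl compound. In what follows, by bond order is meant the Wiberg bond order in the IAO basis.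

What should this shift look like from the structures alone? The forecaster pictured C4 moving across a cycle made of O1, C8, C9, C6, O7 and C4. It expected one transition state and one stage, with no stable tetrahedral intermediate at C4. The forecaster reasoned that O1-C4 would build up before O7-C4 let go. The forecaster judged the step to be close to thermoneutral, and it concluded that the transition state would be central. The forecaster thought O1 would be a modest nucleophile. It reasoned that the acetyl-bearing ring would weaken the attack of O1 and add to the barrier.

For the path that comes next, barriers are counted from the minimum at the reactant end of the path; unless something else is named they are given in electronic energy, in the gas phase, at B3LYP-D3(BJ)/def2-SVP. The pair to watch on the way up is O1-C4 and O7-C4: at 49% of the stretch of the path in which the bonds change the electronic energy at B3LYP-D3(BJ)/def2-SVP in the gas phase is 10.1 kcal/mol above the minimum at the reactant end of the path, with O1-C4 at 1.73 Å (bond order 0.46), O7-C4 at 1.62 Å (0.60).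

Where does the transition state lie? The transition state comes at 54% of the stretch of the path in which the bonds change. The blind forecast that the transition state would be central holds: judged by how far the bond changes have come, the transition state is central.

How high does it stand? The calculation gives a barrier of 10.3 kcal/mol in electronic energy above the minimum at the reactant end of the path at B3LYP-D3(BJ)/def2-SVP in the gas phase. Beside it stands a barrier of 11.6 kcal/mol in electronic energy above the minimum at the reactant end of the path at ωB97M-V/def2-TZVP//B3LYP-D3(BJ)/def2-SVP in the gas phase. The blind forecast of 28.0 kcal/mol for the barrier in electronic energy above the minimum at the reactant end of the path at B3LYP-D3(BJ)/def2-SVP in the gas phase was 17.7 kcal/mol too high.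

Do O1-C4 and O7-C4 change together or one after the other? O1-C4 and O7-C4 are about equally far along at the transition state. O1-C4 reaches half of its change at 52% of the stretch of the path in which the bonds change, and O7-C4 reaches half of its change at 54% of that stretch. As to the sequence, the blind forecast that O1-C4 would change before O7-C4 along the path stays open: the calculation does not settle it.

The shape of the path comes next: the forecast that the path would run in one stage holds: the path runs in one stage.

Then look again at O1-C4 and O7-C4: at 76% of the stretch of the path in which the bonds change the electronic energy at B3LYP-D3(BJ)/def2-SVP in the gas phase is 5.7 kcal/mol above the minimum at the reactant end of the path, with O1-C4 at 1.46 Å (bond order 0.83), O7-C4 at 2.02 Å (0.21). At 76% of that stretch the path is not yet at its end: the energy there lies 5.6 kcal/mol above the minimum at the product end of the path. The calculation finds a 0.1 kcal/mol reaction energy in electronic energy between the minima at the two ends of the path at B3LYP-D3(BJ)/def2-SVP in the gas phase.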